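How do I read this ring opening from its structures, and what margin do I keep on the barrier of a further reaction of the same class?

Take the groups at the reacting atoms in `C[C:1]1=[CH:7][C:5](=O)[C@:3]1(C)C(F)F>>C/[C:1]([CH:7]=[C:5]=O)=[C:3](\C)C(F)F`. C3 bears a methyl group and a difluoromethyl group, C1 bears a methyl group, C7 bears one hydrogen, and C5 bears the carbonyl oxygen. As drawn, from left to right, this step is an electrocyclic ring opening of a cyclobutenone to a vinylketene.

Now go round the reactant, `C[C:1]1=[CH:7][C:5](=O)[C@:3]1(C)C(F)F`. Its ring has four atoms: C1, C7, C5 and C3. C1 and C7 share the double bond of the ring, and C5 is the carbonyl carbon between C7 and C3. C3 bears no hydrogen: its four single bonds go to C1, to C5, to the methyl group and to the difluoromethyl group, and as drawn it is a stereocentre of defined configuration. The two fluorine atoms sit on the carbon attached to C3, outside the ring, and none of their bonds changes.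

Four bonds change, all of them among the four ring atoms. C5-C3 breaks, and this opens the ring. C5-C7 rises to a double bond. C1-C3 rises to a double bond. C7-C1 drops to a single bond. No pair of atoms that stood unbonded in the reactant becomes bonded, and no hydrogen changes its place.

The product, `C/[C:1]([CH:7]=[C:5]=O)=[C:3](\C)C(F)F`, is an open chain. What is new in it is the ketene unit, with C5 now doubly bonded to both C7 and oxygen, and the double bond between C1 and C3, which carries the two methyl groups on the same side as drawn. The stereocentre at C3 is gone.

Counted from the reactant at its lowest located minimum; in this class one molecule passes through the saddle point; all at B3LYP-D3(BJ)/def2-SVP, geometries and harmonic frequencies too, as an ideal gas at 298.15 K and 1 atm. The Gibbs free energy of activation is the electronic barrier plus the changes in zero-point energy and thermal enthalpy, plus the entropy term, which is minus the temperature times the change in entropy. The barrier goes from 26.5 kcal/mol in electronic energy to 24.6 kcal/mol in free energy: by -1.9 kcal/mol. The entropy term alone comes to -0.2 kcal/mol: a single molecule keeps its translation and nearly all its rotation on the way to the saddle point. 606 reactions of the class are counted: their median correction is -1.8 kcal/mol, and four of five run from -2.4 kcal/mol to -1.3 kcal/mol; here it lies inside that range. For a further reaction of the class: its electronic barrier less 1.8 kcal/mol, margin 0.6 kcal/mol: enough in at least four of five counted reactions. For this reaction the median correction gives 24.7 kcal/mol, the computed barrier 24.6 kcal/mol: a gap of 0.1 kcal/mol, inside the margin.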